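The reactant `CC[CH2:8][N:2]1C[CH2:4]1` is a three-membered ring of one nitrogen and two carbon atoms, with a propyl chain on the nitrogen. The nitrogen N2 has three carbon neighbours: the two ring carbons, one of them C4, and the chain carbon C8. C4 and C8 each carry two hydrogen atoms, and N2 carries none.

Two channels from this reactant are told. Channel 2, written `CC[CH2:8][N:2]1C[CH2:4]1>>CC[CH-:8][N+:2]1=[CH:4]C1.[H][H]`, takes one hydrogen from the ring and one from the chain. C4-H4a breaks, C8-H8 breaks, and H8-H4a forms. As drawn, the product side holds a hydrogen molecule beside `CC[CH-:8][N+:2]1=[CH:4]C1`, in which C8 has a formal negative charge, N2 a formal positive charge, and a double bond joins N2 and C4 inside the ring. Channel 1, written `CCC[N:2]1C[CH2:4]1>>CCC[NH+:2]1C[CH-:4]1`, keeps all atoms in one molecule. C4-H4b breaks and N2-H4b forms. Its product `CCC[NH+:2]1[CH-:4]C1` has a formal positive charge on N2 and a formal negative charge on the neighbouring C4, and its ring has single bonds throughout.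

From the structures alone, the forecaster reasoned that the comparison would depend on how much bonding is disturbed at the saddle point and on how well each product could carry its separated charges. For channel 1 the forecaster argued that the lone pair on nitrogen should take up the hydrogen smoothly, and that the ring skeleton would stay untouched. The forecaster thought that the opposite charges on neighbouring atoms would stabilise that product. For channel 2 the forecaster reasoned that two bonds to hydrogen would have to be given up for a single new one. It reasoned that a double bond inside the small ring would burden the product, and, probably mistakenly, that the carbanion at C8 would find only slight stabilisation through the nitrogen; the product is in fact an azomethine ylide, in which that charge is delocalised onto C4. The forecaster expected that channel 1 would have the lower barrier by a wide margin.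

For what follows, energies are given in electronic energy at ωB97X-D3/def2-TZVP in the gas phase, unless something else is named, and a barrier is counted from the reactant as the data set optimised it. The energies at ωB97X-D3/def2-TZVP are those of the data set of Grambow, Pattanaik and Green; the set checked for each saddle point that the motion of the imaginary mode fits the bonds that change and reports no path followed down from any of them; bond orders, charges and any energy named at B3LYP-D3(BJ)/def2-SVP are ours, on the data set's geometries. On the two barriers, the blind forecast that channel 1 would have the lower barrier holds: the barrier in electronic energy at ωB97X-D3/def2-TZVP in the gas phase (above the reactant as the data set optimised it) on channel 1, 69.2 kcal/mol, is lower than that on channel 2, 88.9 kcal/mol. As for the size of the gap between them, the blind forecast of 35.0 kcal/mol for the gap by which channel 1 would lie below the other, both barriers taken in electronic energy at ωB97X-D3/def2-TZVP in the gas phase (above the reactant as the data set optimised it), came out 15.3 kcal/mol too large.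

The geometries at the two saddle points come next. In the calculation, channel 2 has lengths of 0.87 Å for H8-H4a and 1.96 Å for C8-H8 and 1.67 Å for C4-H4a at the transition state of channel 2. Of the two bonds from carbon to hydrogen, C4-H4a at the transition state of channel 2, 1.67 Å, is shorter than C8-H8, 1.96 Å. Progress and charges need a definition: the bond orders are of Wiberg's kind, in the IAO basis and the charges are IAO charges, at B3LYP-D3(BJ)/def2-SVP on the data set's geometries. For the ring hydrogen and its new partner, C4-H4a and H8-H4a are about equally far along at the transition state of channel 2. The atoms of the departing pair appear as H8 with a charge of -0.11 e at the transition state of channel 2 and H4a with a charge of 0.02 e. The optimised saddle point of the hydrogen shift shows lengths of 1.13 Å for N2-H4b and 1.40 Å for C4-H4b at the transition state of channel 1. Its three reacting atoms are found as C4 with a charge of -0.38 e, H4b with a charge of 0.27 e and N2 with a charge of -0.26 e.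

Regarding the position of each saddle point between its two sides, the transition state is late in both channels. On the energies of the two product sides, the reaction energy in electronic energy at ωB97X-D3/def2-TZVP in the gas phase (between the two sides as the data set optimised them) on channel 2, 76.7 kcal/mol, is higher than that on channel 1, 51.7 kcal/mol.

What remains is the outcome. From the common reactant, the barrier in electronic energy at ωB97X-D3/def2-TZVP in the gas phase (above the reactant as the data set optimised it) of channel 2 lies 19.7 kcal/mol above that of channel 1. No winner is named among these channels: the data set holds further channels from this reactant that are not told here.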